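`O=[C:3]1[CH:7]=[CH:8][C@H:9]1C1CCCC1`

Start with what is drawn, and take nothing else for granted. The reactant has a ring of four carbons. C3 carries the carbonyl oxygen, C7 and C8 are joined by a double bond, and C9 carries one hydrogen and a cyclopentyl group. C9 is also bonded to C3, so the cyclopentyl group stands on one end of the ring bond between those two atoms, and the carbonyl carbon is the other end. The step as drawn is `O=[C:3]1[CH:7]=[CH:8][C@H:9]1C1CCCC1>>O=[C:3]=[CH:7]/[CH:8]=[CH:9]/C1CCCC1`.

As drawn, from left to right, this step is an electrocyclic ring opening of a cyclobutenone to a vinylketene.

Comparing the two sides, C3-C9 breaks. C3-C7 rises to a double bond, C8-C9 rises to a double bond, and C7-C8 drops to a single bond. That much is bookkeeping, and it leaves the open matters untouched. How high is the barrier? What separates the two ends of the step? And how much do those numbers depend on the level chosen?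

The saddle point and the minima on both sides were optimised at B3LYP-D3(BJ)/def2-SVP in the gas phase, and every other level here is a single point on those structures. What follows is electronic energy at B3LYP-D3(BJ)/def2-SVP in the gas phase wherever nothing else is named, with each barrier counted from the reactant at its lowest located minimum.

The climb from the reactant to the saddle point comes out as a barrier in electronic energy above the reactant at its lowest located minimum at B3LYP-D3(BJ)/def2-SVP in the gas phase that comes to 25.1 kcal/mol. For the two ends of the step, the calculation gives a reaction energy of -5.9 kcal/mol in electronic energy between the reactant and the product, each at its lowest located minimum at B3LYP-D3(BJ)/def2-SVP in the gas phase.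

What part of the barrier belongs to the dispersion term? At B3LYP-D3(BJ)/def2-SVP, in electronic energy, the D3(BJ) dispersion term raises the barrier, counted from the reactant at its lowest located minimum, by 1.4 kcal/mol. The single point that leaves this term out brings a barrier in electronic energy above the reactant at its lowest located minimum at B3LYP/def2-SVP//B3LYP-D3(BJ)/def2-SVP in the gas phase that comes to 23.7 kcal/mol. Its counterpart for the two ends is a reaction energy of -8.4 kcal/mol in electronic energy between the reactant and the product, each at its lowest located minimum at B3LYP/def2-SVP//B3LYP-D3(BJ)/def2-SVP in the gas phase.

What happens when the basis set is the thing that changes? The next single point brings a barrier in electronic energy above the reactant at its lowest located minimum at B3LYP-D3(BJ)/def2-TZVP//B3LYP-D3(BJ)/def2-SVP in the gas phase that comes to 23.0 kcal/mol. Beside it stands a reaction energy of -9.1 kcal/mol in electronic energy between the reactant and the product, each at its lowest located minimum at B3LYP-D3(BJ)/def2-TZVP//B3LYP-D3(BJ)/def2-SVP in the gas phase. In electronic energy in the gas phase, the change from B3LYP-D3(BJ)/def2-SVP to B3LYP-D3(BJ)/def2-TZVP//B3LYP-D3(BJ)/def2-SVP lowers the barrier, counted from the reactant at its lowest located minimum, by 2.1 kcal/mol.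

One question remains: what does a second functional give on that same basis set? This last single point brings a barrier in electronic energy above the reactant at its lowest located minimum at PBE0-D3(BJ)/def2-TZVP//B3LYP-D3(BJ)/def2-SVP in the gas phase that comes to 25.5 kcal/mol. Beside it stands a reaction energy of -4.0 kcal/mol in electronic energy between the reactant and the product, each at its lowest located minimum at PBE0-D3(BJ)/def2-TZVP//B3LYP-D3(BJ)/def2-SVP in the gas phase. In electronic energy in the gas phase, the change from B3LYP-D3(BJ)/def2-SVP to PBE0-D3(BJ)/def2-TZVP//B3LYP-D3(BJ)/def2-SVP moves the barrier, counted from the reactant at its lowest located minimum, by 0.4 kcal/mol, which counts as about the same.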